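The bonds to be made and broken can be read off the drawn reaction, `C[N+:7]([CH-:5][C:6](C(F)F)=[CH2:9])=[CH2:4]>>C[N:7]1[CH:5]=[C:6](C(F)F)[CH2:9][CH2:4]1`. C4-C9 forms as the new bond. C5-C6 rises to a double bond. N7-C4 drops to a single bond, and C6-C9 drops to a single bond. Among the heavy atoms, every link of the reactant survives in the product, and the one new link joins the two ends of a chain. The reactant, `[CH2:9]=[C:6]([CH-:5][N+:7](=[CH2:4])C)C(F)F`, is an open-chain molecule, and its reacting atoms run in the order C4, N7, C5, C6, C9. As drawn, it has a double bond at each end of this chain, N7=C4 on one side and C6=C9 on the other, with C5 between them. N7 carries a formal positive charge and C5 a formal negative charge, while the molecule as a whole is neutral. The product, `CN1C=C(C(F)F)CC1`, is a neutral molecule with a five-membered ring that holds one nitrogen and four carbons.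

As drawn, from left to right, this step is a 1,5-electrocyclisation of a C-vinyl azomethine ylide.

Follow the atoms around the chain. C4 is a methylene end, bonded in the reactant to N7 alone among the heavy atoms, and it carries two hydrogens and no other group. C9 is also a methylene end with two hydrogens and no other group, bonded in the reactant to C6 alone. The step therefore joins two unsubstituted methylene carbons. N7 carries a methyl group, which stays on this atom throughout. C5 carries one hydrogen and stands between N7 and C6. C6 has no hydrogen and carries the difluoromethyl group, whose carbon holds two fluorines and one hydrogen. This group stands next to both C5 and C9, the atoms at either side of C6 in the chain.

In the product, the ring runs N7, C5, C6, C9, C4 and back to N7. N7 is now a neutral amine nitrogen bonded to three carbons: the methyl carbon, C4 and C5. The one double bond of the ring joins C5 to C6, and the difluoromethyl group stays on C6. C4 and C9 are now adjacent methylene groups of the ring. No hydrogen moves in this step, and no atom leaves.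

How far a bond has come means the share that it has made of its change in Wiberg bond order between the path's two ends; energies are electronic, at B3LYP-D3(BJ)/def2-SVP, in the gas phase, counted from the minimum at the reactant end of the path. The barrier comes to 10.1 kcal/mol, the reaction energy to -39.2 kcal/mol. The saddle point in numbers: C4-C9 2.48 Å (bond order 0.44). 32%: so far the forming bond has come at the saddle point; over 95 steps of the class, computed alike, the median is 31%, and the middle eight tenths run from 30% to 33%: this step lies at the upper edge of that span, within a point of its end. Cut in two at their median reaction energy, -40.9 kcal/mol, these steps stand so: the more downhill half has its saddle points at a median of 31%, the other half at 32%: within a point of each other: in this class the two halves do not part; this step is of the less downhill half. Its class beside two others computed alike, in the order of their median reaction energies; each gives that median and the median of how far the bonds have come at the saddle points: this step's own class, 95 steps: -40.9 kcal/mol, 31%; 251 steps of the kind a [2+2] cycloaddition of two ketenes to a 4-alkylidene beta-lactone (the diketene type): -30.7 kcal/mol, 33%; 73 steps of the kind a selenoxide syn elimination: -6.7 kcal/mol, 46%. Within 2 points of the median of this step's class: there lie eight of ten or more of its steps, and so much a next step of the class has to allow for.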